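The bonds to be made and broken all lie among the labelled atoms of this reaction: `C[c:8]1[n:5][n:3][n:7](-c2cccc(OC(F)(F)F)c2)[n:2]1>>C[C:8]#[N+:2][N-:7]c1cccc(OC(F)(F)F)c1.[N:5]#[N:3]`. As drawn, from left to right, this step is a loss of dinitrogen from a 2,5-disubstituted tetrazole to a nitrile imine. Two ring bonds have to break, C8-N5 and N7-N3, and two others have to take on triple-bond form, C8-N2 and N3-N5. The starting tetrazole is one molecule, built on a five-membered ring of one carbon and four nitrogens, which runs C8, N5, N3, N7, N2 and back to C8. It has no formal charges as drawn. C8 carries a methyl group. N7 carries an aryl ring, a phenyl ring with a trifluoromethoxy group meta to the nitrogen. N5, N3 and N2 carry no substituent, and no ring atom bears a hydrogen. The atoms of the aryl ring and of the trifluoromethoxy group have no labels, and none of their bonds changes as drawn. Of the two bonds that break, one joins N5 to C8 and the other joins N3 to N7, so these two cuts free the pair N5 and N3 from the ring. No bond forms between atoms that were unbonded in the ring. The two products are separate molecules. N3-N5 is the triple bond of dinitrogen, a neutral molecule with nothing else attached. The other product is an open chain in which C8-N2 is drawn as a triple bond: C8 bears the methyl group, N2 bears a formal positive charge, and N7, still bonded to N2 and to the aryl ring, bears a formal negative charge. Both barriers count from the minimum at the reactant end of the path, at B3LYP-D3(BJ)/def2-SVP, with geometries and harmonic frequencies of that level, as an ideal gas at 298.15 K and 1 atm; in this class one molecule passes through the saddle point. The Gibbs free energy of activation is the electronic barrier plus the changes in zero-point energy and thermal enthalpy, plus the entropy term, which is minus the temperature times the change in entropy. 38.1 kcal/mol in electronic energy, 33.7 kcal/mol in free energy: a correction of -4.4 kcal/mol. The entropy term alone comes to -1.4 kcal/mol: a single molecule keeps its translation and nearly all its rotation on the way to the saddle point. 56 reactions counted for the class: a median correction of -4.3 kcal/mol, four in five between -4.9 kcal/mol and -3.9 kcal/mol; here it lies inside that range. What to try on a further reaction of the class: take off 4.3 kcal/mol, allow a margin of 0.6 kcal/mol; at least four cases in five stayed inside that. What the median correction gives here, 33.8 kcal/mol, misses the computed 33.7 kcal/mol by 0.1 kcal/mol: inside the margin.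

How often such an estimate holds was counted on some computed cases of the class; for further cases it may hold less often.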